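The ring of atoms in which the bonds change can be picked out of the reaction as drawn: `C=C[C:3]#[N+:4][O-:7].COC(=O)[C:2]#[C:6]C(F)(F)F>>C=C[c:3]1[n:4][o:7][c:6](C(F)(F)F)[c:2]1C(=O)OC`. Start on the left. The nitrile oxide is a short chain with a vinyl group on one end. C3 carries that vinyl group and is triple-bonded to N4, N4 bears a formal plus charge, and O7, the terminal atom on the far side of N4, bears a formal minus charge. That gives a chain of three atoms with a carbon at one end and an oxygen at the other.

The alkyne offers two atoms, C2 and C6, joined by a triple bond. C2 carries the methyl ester group and C6 carries the trifluoromethyl group. Join this two-atom unit to the ends of the three-atom chain, and the reacting atoms at the transition state form a ring of five: C3, N4, O7, C6 and C2.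

Which end goes where? The product as drawn answers that. C3 is bonded to C2, and O7 is bonded to C6. Two bonds form in this step, C3-C2 and O7-C6. C3-N4 drops to a double bond in the drawn product, and so does C2-C6. N4-O7 is drawn as a single bond on both sides.

The product is an isoxazole. Going round its ring, C3 bears the vinyl group, C2 bears the ester group and C6 bears the trifluoromethyl group, with C6 bonded to the ring oxygen. The vinyl group comes through the step untouched, and the formal charges on N4 and O7 are gone from the drawing.

How high is the pass that leads to this ring? Energies are electronic, at B3LYP-D3(BJ)/def2-SVP; the barrier is counted from the complex of the two partners; each number in a solvent rests on single points at the gas-phase geometries and is set against the gas phase; 0.5 kcal/mol or less counts as about the same. For this step the calculation gives a barrier of 13.7 kcal/mol in the gas phase. Acetonitrile raises the barrier by 0.2 kcal/mol in the conductor-like model and raises it by 0.3 kcal/mol in SMD: both count as about the same as in the gas phase. Toluene raises the barrier by 0.1 kcal/mol in the conductor-like model and raises it by 0.6 kcal/mol in SMD: the first counts as about the same as in the gas phase. Acetonitrile and toluene leave the barrier about where the other does, 0.1 kcal/mol apart, both in the conductor-like model. The charges are IAO charges. The labelled atoms are C3, N4 and O7 of the nitrile oxide and C2 and C6 of the alkyne, and at them C3-C2 and O7-C6 form as new bonds while C3-N4 and C2-C6 each drop to a double bond. At the transition state the labelled atoms bear about as much charge, signs aside, as at the reactant end of the path. Of every 100 steps computed alike whose labelled atoms bear about as much charge, signs aside, at the transition state, acetonitrile in the conductor-like model lowers the barrier in 51, leaves it about the same in 33 and raises it in 16: this step is one of the 33 with about the same barrier; in SMD acetonitrile leaves this step's barrier about the same.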